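`[CoH:1]<-1(<-[P:3](C)(C)c2ccccc2)(<-[CH2:4]=[CH:5]1C[C@@]1(CC=C)[C@H](NCc2ccccc2)COC1=O)(<-[C-]#[O+])<-[C-]#[O+]`

How high is the barrier when H1 moves from cobalt onto the alkene it holds? The answer begins with the drawing, which sets the start beside the end: `[CoH:1]<-1(<-[P:3](C)(C)c2ccccc2)(<-[CH2:4]=[CH:5]1C[C@@]1(CC=C)[C@H](NCc2ccccc2)COC1=O)(<-[C-]#[O+])<-[C-]#[O+]>>[Co:1]([CH2:4][CH2:5]C[C@]1([C@H](NCc2ccccc2)COC1=O)CC=C)(<-[P:3](C)(c1ccccc1)C)(<-[C-]#[O+])<-[C-]#[O+]`. The step is an insertion of an alkene into a cobalt-hydrogen bond that gives the linear alkyl. In the starting complex Co1 carries dimethylphenylphosphine and two carbon monoxide ligands. H1 and the alkene C4-C5 fill the remaining places on the metal. C5 carries, through a methylene, a lactone ring that bears an allyl group and a benzylamino group. The allyl alkene is bonded to the metal in neither form. In the end form, C4 is bonded to Co1 as the terminal carbon of an alkyl chain, and C5 has become a methylene of that chain. This is one step of the cycle, from a complex taken as formed. C5-H1 forms while Co1-H1 and Co1-C5 turn into an agostic contact. A neural network potential named OrbMol v2 gave the energies and structures; OrbMol v2 was fitted to ωB97M-V/def2-TZVPD, and a small network taught at that level on like steps corrected both geometries and energies. All three points were treated with paired spins, as a singlet.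

The forecaster had the drawing, the kind of step, the method and a note on the starting form, and no number. The forecaster reasoned that the alkene lay roughly across the plane needed for insertion, and that it had to turn about its hold on the metal until C5 eclipsed the Co1-H1 bond, while H1 bent toward C5. It mistakenly judged that the carbonyl ligands, as strong back-acceptors, stabilised the side-on alkene, when in fact they compete with the alkene for back-donation from cobalt, and it reasoned that much of this supposed help was lost on turning, which added to the cost. It expected the electron-rich phosphine to strengthen the hold on the alkene a little and to weaken Co1-H1 a little. It reasoned that hydrogen shifts easily on a late metal, its spherical orbital bonding in any direction, and it expected a modest barrier, with the substituted lactone ring adding slight crowding. It pictured the product as an unsaturated alkyl, with a hydrogen on C5 perhaps leaning into the vacant site. It judged that the new C5-H1 and Co1-C4 bonds roughly repaid the lost hydride and alkene bonds, leaving the step mildly downhill. It placed the saddle point early to central, with H1 still near the metal and C5-H1 still long.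

The answer to the opening question now follows. The zero is the starting form, in gas-phase electronic energy. The step crosses a saddle point 7.9 kcal/mol above the start. The path was traced from one initial conformer. One arrangement of the ligands was computed, and no other reactive group of the molecule was tested. Counted from the start, the final form is 1.3 kcal/mol higher. The final form faces a return barrier of 6.6 kcal/mol. Electronic energies contain no zero-point energy, while a hydrogen moves in this step.

The geometry comes next. At the start the alkene lies across the line from Co1 to H1, and at the transition state it is still partly turned. On Co1, P3 starts opposite H1, and at the end it stands beside H1. C5-H1 runs from 1.61 Å in the transition structure to 1.17 Å in the second minimum. Co1-H1 goes from 1.46 Å in the first minimum to 1.50 Å at the saddle and to 1.74 Å in the second minimum. Co1-C5 runs from 2.09 Å in the first minimum to 2.11 Å in the transition state and to 2.23 Å in the second minimum. In the first minimum C5-C4 is 1.40 Å, at the saddle point 1.41 Å, in the second minimum 1.50 Å. Co1-C4 is 2.04 Å in the transition structure and 1.95 Å in the second minimum. Co1-P3 is 2.16 Å at the saddle point, against 2.23 Å in the first minimum and 2.19 Å in the second minimum. At the saddle point the angle Co1-H1-C5 comes to 85°. Though it is not drawn, at the end H1 and C5 are still held by Co1, an agostic contact.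

The forecast can now be set against these results. For the barrier the forecast stood at 10.5 kcal/mol, 2.6 kcal/mol too high. On end minus start the forecaster said -4.0 kcal/mol, which is 5.3 kcal/mol too low. The forecast of 1.72 Å for C5-H1 at the saddle turned out 0.11 Å too long. For Co1-H1 in the transition structure the guess, 1.50 Å, equals what was computed. The calculation did not choose which carbon ends on cobalt; the drawing set it.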